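Take the drawing and read the groups off it: `O=c1o[cH:8][cH:4][cH:7][cH:5]1.O=[N+]([O-])/[CH:1]=[CH:2]/C1CC1>>O=C1O[C@@H:8]2[CH:4]=[CH:7][C@H:5]1[C@H:2](C1CC1)[C@H:1]2[N+](=O)[O-]`. The step drawn here, read from left to right, is a Diels-Alder reaction of a 2-pyrone with an alkene. What sits on the alkene? C1 carries a nitro group, C2 carries a cyclopropyl ring, and each of the two also carries one hydrogen; the double bond C2-C1 is drawn trans, with those two groups on opposite sides. And the pyrone? It is a six-membered ring with one oxygen atom and a carbonyl carbon side by side, an ester closed into the ring. C8 stands directly on the ring oxygen and C5 directly on the carbonyl carbon, while C4 and C7 lie between them, C4 bonded to C8 and C7 bonded to C5. Which bonds are new on the product side? There are two: C5-C2 forms and C8-C1 forms. You can see that C5 joins the carbon bearing the cyclopropyl ring, and C8 joins the carbon bearing the nitro group. Which bonds are gone? None breaks as drawn. Others change their order instead: C2-C1 drops to a single bond, C4-C8 and C5-C7 each drop to a single bond, and C7-C4 rises to a double bond. What is the product, then? It is one bicyclic molecule with C5 and C8 as bridgeheads, linked by three bridges: the ester unit, the pair C4 and C7, and the pair C1 and C2. Each of C1, C2, C5 and C8 carries one hydrogen and is drawn with a defined configuration.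

One set of geometries, optimised at B3LYP-D3(BJ)/def2-SVP, serves both levels; the energies are electronic, in the gas phase; a reaction energy is the difference between the separate, relaxed molecules of the two sides. This step's reaction energy reads -24.0 kcal/mol at B3LYP-D3(BJ)/def2-SVP and -29.4 kcal/mol at ωB97M-V/def2-TZVP: a shift of -5.4 kcal/mol. In this class, with 317 steps counted, the median shift is -5.2 kcal/mol, with eight of ten between -6.4 kcal/mol and -4.2 kcal/mol; this step is among those counted and lies inside that span. On a further step of the class, the reaction energy at ωB97M-V/def2-TZVP is estimated as the one at B3LYP-D3(BJ)/def2-SVP less 5.2 kcal/mol; 1.2 kcal/mol is the margin (how far that span reaches from its median); what the margin covers is the shift's spread among the counted steps, not the error of either level. For this step the rule yields -24.0 kcal/mol less 5.2 kcal/mol, that is -29.2 kcal/mol; the calculation at ωB97M-V/def2-TZVP has -29.4 kcal/mol; the two values lie 0.2 kcal/mol apart, inside the margin.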